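`COC[C@@H:8](C)[OH:3].C1C[C:4](=[O:6])C1`

Four secondary alcohols meet one ketone. The reacting carbon C8 of each alcohol carries the same three neighbours: H8, the hydroxyl oxygen O3 with its H3, and a methyl group. The ketone in all four cases is `[O:6]=[C:4]1CCC1`, a four-membered ring. Its carbonyl carbon C4 bears O6. With methoxymethyl as the fourth group on C8, the reaction as drawn is `COC[C@@H:8](C)[OH:3].C1C[C:4](=[O:6])C1>>COC[C:8](C)=[O:3].C1C[CH:4]([OH:6])C1`.

What has to change? Two bonds form, H8-C4 and H3-O6, and two break, H8-C8 and O3-H3. C8-O3 rises to a double bond, and C4-O6 drops to a single bond. H8 passes from carbon to carbon and H3 from oxygen to oxygen. The alcohol ends as the ketone `COCC(C)=O`, and the partner ends as the alcohol `OC1CCC1`.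

Which groups stand on C8? In the methoxymethyl member, `COC[C@@H:8](C)[OH:3]`, an open chain begins there: a methylene links C8 to an ether oxygen that bears a methyl group. In `C[C@@H:8]([OH:3])c1ccoc1`, C8 is bound to a ring carbon of the 3-furyl group, and both ring neighbours of that carbon are carbons as well. In `C[C@@H:8]([OH:3])C1CCC1`, the cyclobutyl group holds carbon alone. In `C[C@@H:8]([OH:3])c1ncco1`, C8 is bound to the ring carbon of the oxazol-2-yl group that stands between the ring nitrogen and the ring oxygen. Three members thus put a ring carbon on C8, and one puts a methylene there. The 3-furyl and oxazol-2-yl rings hold heteroatoms, and the cyclobutyl ring holds none.

What should such a group do to the climb? The forecaster reasoned that C8 would carry a partial positive charge while losing H8 as a hydride. It reasoned that a group able to stabilise that charge would lower the barrier, and that a group drawing electrons from C8 would raise it. The forecaster expected that the 3-furyl member would have the lowest barrier, because its electron-rich ring should donate into C8. The forecaster judged that the cyclobutyl member would come next, as a simple alkyl donor. The forecaster thought that the methoxymethyl member would stand above that, because its oxygen should withdraw electrons and should hold on to the hydroxyl proton in the starting alcohol. The forecaster expected that the oxazol-2-yl member would have the highest barrier, because its ring carbon between nitrogen and oxygen should withdraw electrons from C8 and its ring nitrogen should hold the hydroxyl proton in the reactant.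

How high are the barriers, then? For the energies, what follows is electronic energy at ωB97M-V/def2-TZVP on geometries from B3LYP-D3(BJ)/def2-SVP in the gas phase, with each barrier counted from the separated molecules, wherever nothing else is named. The blind forecast that the barriers would rise in the order the 3-furyl member, the cyclobutyl member, the methoxymethyl member and the oxazol-2-yl member holds as far as the calculation tells them apart: in rising order of the barrier in electronic energy above the separated molecules at ωB97M-V/def2-TZVP//B3LYP-D3(BJ)/def2-SVP in the gas phase: the 3-furyl member, 26.9 kcal/mol, and the cyclobutyl member, 27.6 kcal/mol, about the same; the methoxymethyl member, 29.7 kcal/mol; the oxazol-2-yl member, 31.1 kcal/mol. Between them, the four members cover a range of 4.2 kcal/mol between the lowest and the highest value of the barrier in electronic energy above the separated molecules at ωB97M-V/def2-TZVP//B3LYP-D3(BJ)/def2-SVP in the gas phase in the series.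

Which other quantity changes from member to member? The first candidate is the energy of the whole reaction. In rising order of the reaction energy in electronic energy between the separate, relaxed molecules of the two sides at ωB97M-V/def2-TZVP//B3LYP-D3(BJ)/def2-SVP in the gas phase: the 3-furyl member, -2.0 kcal/mol; the cyclobutyl member, 0.2 kcal/mol; the oxazol-2-yl member, 3.4 kcal/mol, and the methoxymethyl member, 4.0 kcal/mol, about the same.

Does the reaction energy go along with the barrier here?

Among the four members, in every pair that differs in both, the lower barrier in electronic energy above the separated molecules at ωB97M-V/def2-TZVP//B3LYP-D3(BJ)/def2-SVP in the gas phase goes with the lower reaction energy between the separate, relaxed molecules of the two sides; in one further pair the barrier differs though the reaction energy does not.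

How far have the four bonds come at the transition state? The bond orders are of Wiberg's kind, in the IAO basis, at B3LYP-D3(BJ)/def2-SVP. The transition state is central in all four members.

What does each member show bond by bond? At the transition state of the methoxymethyl member, H8-C4, H3-O6, H8-C8 and O3-H3 are about equally far along. On the forming side, H8-C4 stands at 50% of its change in bond order at the transition state of the methoxymethyl member, and H3-O6 stands at 52% of its change in bond order. On the breaking side, H8-C8 stands at 52% of its change in bond order, and O3-H3 stands at 51% of its change in bond order. The optimised structure has lengths of 1.32 Å for H8-C4 and 1.20 Å for H3-O6 and 1.34 Å for H8-C8 and 1.19 Å for O3-H3.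

The 3-furyl ring comes next. For the two bonds to H8, at the transition state of the 3-furyl member, H8-C8 and H8-C4 are about equally far along. For the two bonds to H3, at the transition state of the 3-furyl member, H3-O6 and O3-H3 are about equally far along. The geometry there has lengths of 1.31 Å for H8-C4 and 1.24 Å for H3-O6 and 1.37 Å for H8-C8 and 1.15 Å for O3-H3 at the transition state of the 3-furyl member.

Turn then to the cyclobutyl group. At the transition state of the cyclobutyl member, H8-C8 and H8-C4 are about equally far along. At the transition state of the cyclobutyl member, H3-O6 and O3-H3 are about equally far along. Across the two hydrogens, H8-C8 and H3-O6 are about equally far along at the transition state of the cyclobutyl member. Its optimised structure has lengths of 1.32 Å for H8-C4 and 1.21 Å for H3-O6 and 1.35 Å for H8-C8 and 1.17 Å for O3-H3 at the transition state of the cyclobutyl member.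

That leaves the oxazol-2-yl group. On the carbon side of the transfer, at the transition state of the oxazol-2-yl member, H8-C8 and H8-C4 are about equally far along. On the oxygen side, at the transition state of the oxazol-2-yl member, H3-O6 and O3-H3 are about equally far along. The distances in this last structure are lengths of 1.31 Å for H8-C4 and 1.22 Å for H3-O6 and 1.36 Å for H8-C8 and 1.17 Å for O3-H3 at the transition state of the oxazol-2-yl member.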